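The ring in which the bonds change holds five reacting atoms at the saddle point of the reaction `CC(=O)[C:7]#[N+:4][O-:8].C[C:3](C=O)=[CH2:9]>>CC(=O)[C:7]1=[N:4][O:8][C@:3](C)(C=O)[CH2:9]1`. Three of these atoms come from the nitrile oxide `CC(=O)[C:7]#[N+:4][O-:8]`: the carbon C7, the nitrogen N4 and the oxygen O8. Two come from methacrolein `[CH2:9]=[C:3](C)C=O`: the alkene carbons C3 and C9. As drawn, C7 carries the acetyl group and is triply bonded to N4, N4 bears a formal positive charge, and O8 bears a formal negative charge. C3 carries a methyl group and a formyl group, whereas C9 is the methylene end of the double bond. Each end of the three-atom chain has to meet one end of that double bond. The product `CC(=O)[C:7]1=[N:4][O:8][C@:3](C)(C=O)[CH2:9]1` shows the pairing as drawn: C7 is bonded to C9, and O8 is bonded to C3. Two bonds form, C7-C9 and O8-C3. C7-N4 drops to a double bond, and C9-C3 drops to a single bond. N4-O8 is drawn as a single bond on both sides of the arrow. The formal charges on N4 and O8 are absent from the product as drawn. There, O8 links N4 to C3 and C9 links C3 to C7, so a ring closes through C7, N4, O8, C3 and C9. C3 ends up with four different neighbours, the methyl carbon, the formyl carbon, O8 and C9, and is drawn as a stereocentre of one definite sense. Both carbonyl groups stand unchanged in the reactants and in the product, and the acetyl group stays on C7. The question now is the height of the barrier at this saddle point.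

No structure was relaxed in a solvent: each number there rests on single points at the gas-phase geometries and is set against the gas phase; energies are electronic, at B3LYP-D3(BJ)/def2-SVP, the barrier counted from the complex of the two partners; 0.5 kcal/mol or less counts as about the same. The calculation finds for this step a barrier of 12.7 kcal/mol in the gas phase. The saddle point belongs to the step that bonds C7 to C9 and O8 to C3. For acetonitrile, the conductor-like model lowers the barrier by 2.4 kcal/mol; SMD lowers it by 2.6 kcal/mol. For toluene, the conductor-like model lowers the barrier by 1.2 kcal/mol; SMD lowers it by 1.1 kcal/mol. Acetonitrile leaves the barrier 1.2 kcal/mol below where toluene leaves it, both in the conductor-like model. The methyl and formyl groups stay attached to C3 on both sides of the arrow. Charges are IAO charges. The labelled atoms are C7, N4 and O8 of the nitrile oxide and C3 and C9 of methacrolein; at them C7-C9 and O8-C3 form, C7-N4 drops to a double bond, and C9-C3 drops to a single bond. The labelled atoms bear 0.16 e less charge, whatever its sign, at the transition state than at the reactant end of the path. In every 100 steps computed alike whose labelled atoms bear over 0.10 e less charge, signs aside, at the transition state, acetonitrile in the conductor-like model lowers the barrier in 31, raises it in 34 and leaves it about the same in 35: this step belongs to the 31 with the lower barrier; in SMD acetonitrile lowers this step's barrier.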